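The bond that has to break in `CCC(=O)[C:6]1=[CH:2][C@H:3](OC)[C:9]1=O>>CCC(=O)[C:6](/[CH:2]=[CH:3]\OC)=[C:9]=O` is C9-C3, and the drawing shows no new bond forming. What else must change? C6-C2 drops to a single bond, C9-C6 rises to a double bond and C2-C3 rises to a double bond. The ring of the reactant has four atoms, C6, C2, C3 and C9; C6 bears the propanoyl group, C3 bears the methoxy group, and C9 keeps its oxygen. In the product that ring is open. As drawn, from left to right, this step is an electrocyclic ring opening of a cyclobutenone to a vinylketene.

Before any energy can mean something, a sceptic has to ask where the structures came from. The saddle point and the minima on both sides were optimised at B3LYP-D3(BJ)/def2-SVP, and each of the two remaining levels is a single point on those geometries. Three questions are then open. How high is the barrier at each level? What is the reaction energy at each level? By how much does the barrier shift against the level that found the geometries?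

Unless something else is named, an energy here is an electronic energy at B3LYP-D3(BJ)/def2-SVP in the gas phase and a barrier is counted from the minimum at the reactant end of the path. For the height of the saddle point, the calculation gives a barrier of 27.9 kcal/mol in electronic energy above the minimum at the reactant end of the path at B3LYP-D3(BJ)/def2-SVP in the gas phase. The step as a whole comes with a reaction energy of -17.0 kcal/mol in electronic energy between the minima at the two ends of the path at B3LYP-D3(BJ)/def2-SVP in the gas phase.

What does a second level make of those structures? The single point at ωB97X-D/6-311+G(d,p) yields a barrier of 32.8 kcal/mol in electronic energy above the minimum at the reactant end of the path at ωB97X-D/6-311+G(d,p)//B3LYP-D3(BJ)/def2-SVP in the gas phase. For the step as a whole it yields a reaction energy of -12.0 kcal/mol in electronic energy between the minima at the two ends of the path at ωB97X-D/6-311+G(d,p)//B3LYP-D3(BJ)/def2-SVP in the gas phase. The size of the shift still has to be stated: from B3LYP-D3(BJ)/def2-SVP to ωB97X-D/6-311+G(d,p)//B3LYP-D3(BJ)/def2-SVP the barrier, counted from the minimum at the reactant end of the path, rises by 4.9 kcal/mol; both barriers are in electronic energy in the gas phase.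

One level remains, and the same three questions go to it. The single point at ωB97X-D/def2-TZVP returns a barrier of 32.3 kcal/mol in electronic energy above the minimum at the reactant end of the path at ωB97X-D/def2-TZVP//B3LYP-D3(BJ)/def2-SVP in the gas phase. Its figure for the step as a whole is a reaction energy of -12.8 kcal/mol in electronic energy between the minima at the two ends of the path at ωB97X-D/def2-TZVP//B3LYP-D3(BJ)/def2-SVP in the gas phase. As for the shift, from B3LYP-D3(BJ)/def2-SVP to ωB97X-D/def2-TZVP//B3LYP-D3(BJ)/def2-SVP the barrier, counted from the minimum at the reactant end of the path, rises by 4.4 kcal/mol; both barriers are in electronic energy in the gas phase.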